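Look at what is drawn on the board. You have two azides, `CC(C)(C)[N:3]=[N+:5]=[N-:4]` and `C[Si](C)(C)[N:3]=[N+:5]=[N-:4]`, and each meets the same alkyne, `C[C:9]#[C:1]Br`. What sits where? The tert-butyl or trimethylsilyl group stands on N3, and N4 is the terminal nitrogen. On the alkyne, C9 bears the methyl group and C1 bears the bromine. N3 closes onto C9 and N4 closes onto C1, and the reacting atoms form a ring of five atoms. The one change therefore stands on an atom that gains a bond.

What would you guess from the structures alone? The forecaster reasoned that bromine would draw density from the alkyne and leave C1 as the electrophilic carbon. It reasoned that the filled azide orbital would donate from N4 into C1. It reasoned that silicon would push density onto the azide more strongly than carbon and make N4 the better donor. The longer silicon-nitrogen bond should hold the methyl groups on silicon away from the methyl group on C9. The tert-butyl group was expected to sit closer and to cost some distortion energy. The forecaster concluded that the trimethylsilyl member would have the lower barrier by a gap it could put a figure on.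

The level is ωB97M-V/def2-TZVP//B3LYP-D3(BJ)/def2-SVP in the gas phase and the energies are given in electronic energy, unless something else is named; a barrier is counted from the separated molecules. On the order of the two members, the blind forecast that the trimethylsilyl member would have the lower barrier does not hold: the barrier in electronic energy above the separated molecules at ωB97M-V/def2-TZVP//B3LYP-D3(BJ)/def2-SVP in the gas phase for the tert-butyl member, 22.8 kcal/mol, is lower than that for the trimethylsilyl member, 24.4 kcal/mol. The blind forecast of 2.0 kcal/mol for the gap by which the trimethylsilyl member would lie below the other, both barriers taken in electronic energy above the separated molecules at ωB97M-V/def2-TZVP//B3LYP-D3(BJ)/def2-SVP in the gas phase, came out 3.6 kcal/mol too large. Going from the tert-butyl group to the trimethylsilyl group on N3, the barrier in electronic energy above the separated molecules at ωB97M-V/def2-TZVP//B3LYP-D3(BJ)/def2-SVP in the gas phase of the trimethylsilyl member lies 1.6 kcal/mol above that of the tert-butyl member.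

Now you turn to the two transition states, with one convention in hand: bond orders are Wiberg bond orders in the IAO basis and charges are IAO charges, at B3LYP-D3(BJ)/def2-SVP. The group stands on N3. The next bond to ask about is N3-C9. N3-C9 at the transition state of the trimethylsilyl member, 2.21 Å, is shorter than that bond at the transition state of the tert-butyl member, 2.29 Å. Then comes the other forming bond: N4-C1 at the transition state of the trimethylsilyl member, 2.16 Å, is longer than that bond at the transition state of the tert-butyl member, 2.12 Å.

How far has each bond come within each member? N4-C1 and N3-C9 are about equally far along at the transition state of the tert-butyl member, and N4-C1 and N3-C9 are about equally far along at the transition state of the trimethylsilyl member. And where on the path do these structures stand? The transition state is early in both members.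

What charge sits on N3, the atom that carries the group? The charge on N3 at the transition state of the tert-butyl member, -0.23 e, is more positive than that at the transition state of the trimethylsilyl member, -0.45 e. Now three other atoms: the two members are about the same in the charge on N4, the charge on C9 and the charge on C1, all at the transition state.

Where does the step end? The reaction energy in electronic energy between the separate, relaxed molecules of the two sides at ωB97M-V/def2-TZVP//B3LYP-D3(BJ)/def2-SVP in the gas phase for the tert-butyl member, -74.9 kcal/mol, is lower than that for the trimethylsilyl member, -69.8 kcal/mol. And with the energies taken at the geometry's own level? The barrier in electronic energy above the separated molecules at B3LYP-D3(BJ)/def2-SVP in the gas phase for the trimethylsilyl member, 19.3 kcal/mol, is higher than that for the tert-butyl member, 17.6 kcal/mol.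

Does the N3-C9 distance go along with the barrier here?

In this pair the lower barrier in electronic energy above the separated molecules at ωB97M-V/def2-TZVP//B3LYP-D3(BJ)/def2-SVP in the gas phase goes with the longer N3-C9 distance at the transition state.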